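`[CH:1]#[N+:8][NH-:9].C[C:5](C)=[CH2:4]`

Five atoms make up the ring in which the bonds change: C1, N8 and N9 from the three-atom partner `[CH:1]#[N+:8][NH-:9]`, and C4 and C5 from the alkene `C[C:5](C)=[CH2:4]`. C5 is the alkene carbon that bears the two methyl groups, and C4 is the methylene end. In the product `C[C:5]1(C)[CH:1]=[N:8][NH:9][CH2:4]1` the carbon end C1 is joined to C5 and the nitrogen end N9 is joined to C4. Two bonds form, C1-C5 and N9-C4. The triple bond C1-N8 drops to a double bond, and the double bond C5-C4 drops to a single bond. The formal charges drawn on N8 and N9 are gone in the ring that results, a ring of five atoms with both methyl groups on the carbon next to C1.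

That is the step as drawn. How high is the barrier, and what has to be said along with the number for it to mean anything? A convention comes before any value: unless something else is named, an energy here is an electronic energy at ωB97M-V/def2-TZVP on geometries from B3LYP-D3(BJ)/def2-SVP in the gas phase, and a barrier is counted from the separated molecules. With that settled, the saddle point stands at an 11.8 kcal/mol barrier in electronic energy above the separated molecules at ωB97M-V/def2-TZVP//B3LYP-D3(BJ)/def2-SVP in the gas phase.

From where is that counted, and what other starting point is there? Taking the complex of the two partners as the zero, the same saddle point shows a 16.2 kcal/mol barrier in electronic energy above the complex of the two partners at ωB97M-V/def2-TZVP//B3LYP-D3(BJ)/def2-SVP in the gas phase. The distance between the two zeros is also available at the level of the geometries, where counted from the complex of the two partners the barrier in electronic energy at B3LYP-D3(BJ)/def2-SVP in the gas phase is 5.9 kcal/mol higher than counted from the separated molecules. One caution: in a basis of this size each partner borrows the other's basis functions once the two are close, which lowers the complex and the transition state by a few kcal/mol against the separated molecules (basis-set superposition).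

What do other levels make of the very same structures? Set side by side, on the geometries optimised at B3LYP-D3(BJ)/def2-SVP, the saddle point's and those of the minima on both sides, the barrier in electronic energy above the separated molecules in the gas phase comes to 8.5 kcal/mol at B3LYP-D3(BJ)/def2-SVP, 13.0 kcal/mol at M06-2X/def2-TZVP, 9.7 kcal/mol at PBE0-D3(BJ)/def2-TZVP, 13.6 kcal/mol at ωB97X-D/def2-TZVP and 11.8 kcal/mol at ωB97M-V/def2-TZVP. Each can be held against the level of the geometries. For one of them, in electronic energy in the gas phase, the change from B3LYP-D3(BJ)/def2-SVP to PBE0-D3(BJ)/def2-TZVP//B3LYP-D3(BJ)/def2-SVP raises the barrier, counted from the separated molecules, by 1.2 kcal/mol. For another, in electronic energy in the gas phase, the change from B3LYP-D3(BJ)/def2-SVP to M06-2X/def2-TZVP//B3LYP-D3(BJ)/def2-SVP raises the barrier, counted from the separated molecules, by 4.6 kcal/mol. For a third, in electronic energy in the gas phase, the change from B3LYP-D3(BJ)/def2-SVP to ωB97X-D/def2-TZVP//B3LYP-D3(BJ)/def2-SVP raises the barrier, counted from the separated molecules, by 5.1 kcal/mol.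

What happens when a medium is put around the molecules? For the first of the two media tried, going from the gas phase to a conductor-like polarizable continuum model of toluene at B3LYP-D3(BJ)/def2-SVP, in electronic energy, raises the barrier, counted from the separated molecules, by 1.4 kcal/mol. For the second, going from the gas phase to a conductor-like polarizable continuum model of acetonitrile at B3LYP-D3(BJ)/def2-SVP, in electronic energy, raises the barrier, counted from the separated molecules, by 2.4 kcal/mol.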